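I read the drawing before anything else: `C=C[C:4](=O)[C:1](C)(N)[CH3:9]>>C[C:1](N)=[CH2:9].C=C[CH:4]=O`. C1 is a saturated carbon with four neighbours: a methyl group, an amino group, the methyl carbon C9 and the carbonyl carbon C4. C4 carries the oxygen and a vinyl group. H9 sits on C9.

Now the bookkeeping. C1-C4 breaks. C9-H9 breaks. C4-H9 forms. The products are `[CH2:9]=[C:1](C)N` and `C=C[CH:4]=O`. The reacting atoms C9, C1, C4 and H9 close a ring of four atoms at the transition state. I commit to that picture and go on.

What would one say from the structures alone? The forecaster reasoned that a hydrogen bridging two carbons in so small a ring should be costly. It reasoned that the hydrogen goes to carbon and that no roomier ring would ease the motion. The forecaster thought the amino group on C1 and the conjugated carbonyl on C4 would help only in part, so it expected a high barrier. For the geometry, the forecaster pictured the hydrogen roughly between the two carbons. It expected the old bond to C9 to be stretched, since it thought the carbon-carbon cleavage would be advanced. The new bond to C4 should remain stretched beyond a normal bond of its kind. It expected C9-H9 to be further along than C4-H9.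

Bond orders (Wiberg, IAO basis) and IAO charges are ours, at B3LYP-D3(BJ)/def2-SVP on the geometries of the RGD1 data set. The saddle point and the energies are that set's own: electronic energies at B3LYP-D3/TZVP in the gas phase, each side as the set optimised it, each molecule on its own. The set assigned the saddle point to this reaction with a trained classifier, and it reports no path followed from it at a DFT level.

Where is the hydrogen at the saddle point? The calculation gives C4-H9 at 1.27 Å and C9-H9 at 1.47 Å and C1-C4 at 1.88 Å at the transition state. On the forming bond: the forecast of 1.42 Å for C4-H9 is 0.15 Å longer than the calculated value and counts as a hit. On the breaking bond to hydrogen: the forecast of 1.38 Å for C9-H9 is 0.09 Å shorter than the calculated value and counts as a hit.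

How far has each bond come? In shares of bond order, C9-H9 stands at 65% of its change in bond order, and C4-H9 stands at 57% of its change in bond order. On these two bonds: the blind forecast that C9-H9 would be further along than C4-H9 at the transition state has the numbers leaning in its favour: the bond orders put C9-H9 ahead, though the lead is not wide enough on every measure for a firm call. For the carbon-carbon bond, C1-C4 stands at 44% of its change in bond order at the transition state. I set it beside the breaking bond to hydrogen: at the transition state, C1-C4 is less advanced than C9-H9. For the whole picture, the three forming and breaking bonds have made 55% of their change in bond order on average at the transition state, and the saddle point is central.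

Now the height. The calculation gives a barrier of 79.5 kcal/mol above the reactant. On the barrier: the blind forecast of 65.0 kcal/mol for the barrier lies 14.5 kcal/mol under the calculated value. How do the two sides compare? The calculation gives a 19.4 kcal/mol reaction energy. For the way back it gives a reverse barrier of 60.1 kcal/mol above the separate products.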